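The bonds to be made and broken are read off the labelled reaction `C[c:4]1[n:11][cH:8][cH:10][n:2][n:7]1.C[C:5](C1CC1)=[CH2:1]>>C[C@:4]12[N:11]=[CH:8][C@H:10]([N:2]=[N:7]1)[CH2:1][C@@:5]2(C)C1CC1`. As drawn, from left to right, this step is a Diels-Alder reaction of an azine with an alkene. The azine `C[c:4]1[n:11][cH:8][cH:10][n:2][n:7]1` is a six-membered ring of C4, N11, C8, C10, N2 and N7, taken in that sequence, and three of its ring atoms are nitrogen. N2 and N7 are neighbours, while N11 stands alone between C4 and C8. C4 lies between N7 and N11 and carries the methyl group. C8 and C10 are neighbours, each with one hydrogen, and C10 is also bonded to N2. The alkene `[CH2:1]=[C:5](C)C1CC1` has its double bond between C5 and C1. C1 is a methylene end with two hydrogens, and C5 carries a methyl group and a cyclopropyl group. Two bonds form, and both join the two molecules: C4-C5 forms at the ring carbon with the methyl group, and C10-C1 forms at a ring carbon with a hydrogen. C4 and C10 are separated by two ring atoms along either path around the ring, so the alkene adds across the ring. None of the drawn bonds breaks; the others change in order. C5-C1 drops to a single bond. Within the ring, C4-N7, C4-N11, N2-C10 and C8-C10 each drop to a single bond, N7-N2 rises to a double bond, and N11-C8 rises to a double bond. The product is bicyclic, with C4 and C10 as bridgeheads linked by three bridges of two atoms each: N7 and N2, N11 and C8, C5 and C1. C5 now bears C4, C1, the methyl group and the cyclopropyl group. Gas phase, electronic energies, barriers from the separated molecules; the geometries come from B3LYP-D3(BJ)/def2-SVP. At B3LYP-D3(BJ)/def2-SVP this step's barrier is 18.4 kcal/mol, at ωB97M-V/def2-TZVP 22.9 kcal/mol: a move by +4.5 kcal/mol. In its class, 221 steps computed alike, the same change comes to +4.2 kcal/mol in the median and to between +3.2 kcal/mol and +6.0 kcal/mol in eight of ten: this step lies inside that span. What to allow for on a next step of this class computed alike: 1.8 kcal/mol around the barrier at B3LYP-D3(BJ)/def2-SVP with the class's median added, as in eight of ten or more of these steps. Tried on this step: 22.6 kcal/mol expected, 22.9 kcal/mol found at ωB97M-V/def2-TZVP: off by 0.3 kcal/mol, inside the allowance.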